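Start with the groups in `[CH:5]#[N+:9][CH2-:7].COB(OC)/[CH:6]=[CH:3]/C>>COB(OC)[C@@H:6]1[CH2:7][N:9]=[CH:5][C@H:3]1C`. The partner `[CH:5]#[N+:9][CH2-:7]` is a chain of three atoms, C5, N9 and C7, and its only substituents are hydrogens: C5 carries one and C7 carries two. As drawn, C5 is joined to N9 by a triple bond, N9 bears a plus charge and C7 bears a minus charge. The other partner, `C/[CH:3]=[CH:6]/B(OC)OC`, is an alkene with a different group on each end. C6 carries the boron, and that boron carries two methoxy groups. C3 carries a methyl group. Each of these two carbons also carries one hydrogen, and the boron and the methyl are drawn on opposite sides of the double bond.

Which end of the chain meets which end of the alkene? The product answers that as drawn. `COB(OC)[C@@H:6]1[CH2:7][N:9]=[CH:5][C@H:3]1C` is a five-membered ring of four carbons and one nitrogen, with no formal charge left on any atom. Going round it from the carbon that bears boron gives C6, C7, N9, C5, C3 and back to C6. So the methylene end of the chain, C7, is bonded to the boron-bearing carbon, C6, and the other end, C5, is bonded to the methyl-bearing carbon, C3. C7-C6 is a new bond, C5-C3 is a new bond, and both form in the same step. C3-C6 drops to a single bond. The ring keeps one double bond, and that bond joins the nitrogen to C5. The boron group stays on C6 and the methyl stays on C3, each on a ring carbon drawn with a defined configuration.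

How high a barrier stands between the two partners and this ring? No structure was relaxed in a solvent: each number there rests on single points at the gas-phase geometries and is set against the gas phase; energies are electronic, at B3LYP-D3(BJ)/def2-SVP, the barrier counted from the complex of the two partners; 0.5 kcal/mol or less counts as about the same. The calculation finds a barrier of 6.2 kcal/mol in the gas phase. With the conductor-like model, acetonitrile raises the barrier by 0.7 kcal/mol; toluene raises it by 0.4 kcal/mol: the second counts as about the same as in the gas phase. With SMD, acetonitrile raises the barrier by 1.0 kcal/mol; toluene raises it by 0.2 kcal/mol: the second counts as about the same as in the gas phase. The conductor-like model and SMD lie within 0.5 kcal/mol of each other in the barrier, for each solvent. By charge is meant the IAO charge. The labelled atoms are C5, N9 and C7 of the chain and C6 and C3 of the alkene; at them C5-C3 and C7-C6 form and C3-C6 drops to a single bond. At the transition state the labelled atoms bear 0.12 e less charge, signs aside, than at the reactant end of the path. In every 100 steps computed alike whose labelled atoms bear over 0.10 e less charge, signs aside, at the transition state, acetonitrile in the conductor-like model lowers the barrier in 31, raises it in 31 and leaves it about the same in 38: this step belongs to the 31 with the higher barrier; in SMD acetonitrile raises this step's barrier.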